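Take this step and read what sits at its reacting atoms: `CCOC(=O)/[C:2]([CH:9]=[CH2:5])=[CH:3]/[CH:7]=[C:1]=O>>CCOC(=O)[C:2]1=[CH:9][CH2:5][C:1](=O)[CH:7]=[CH:3]1`. As drawn, from left to right, this step is a six-electron ring closure of a dienylketene to a cyclohexa-2,4-dienone. What do you see on the left? C1 is the ketene carbon: it carries the oxygen by a double bond and is doubly bonded to C7 as well. C7 bears one hydrogen and is singly bonded to C3, and C3, also with one hydrogen, is doubly bonded to C2. C2 carries the ethyl ester group and the vinyl group, whose C9 bears one hydrogen and whose methylene end is C5. What, then, are the two atoms that meet? They are C5, with its two hydrogens, and C1, with its oxygen. Where does the new bond lie? C1-C5 forms, and no bond breaks as drawn. What becomes of the bonds between? C1-C7, C3-C2 and C9-C5 each drop to a single bond, while C7-C3 and C2-C9 each rise to a double bond. And on the right? You have a six-membered ring, a cyclic ketone with two carbon-carbon double bonds. In it, C1 is the ketone carbon and C5 is a ring methylene between C1 and C9. The geometries come from B3LYP-D3(BJ)/def2-SVP and stay the same at both levels; reaction energies are differences between the minima at the two ends of the path; the comparison is of electronic energies in the gas phase. This step's reaction energy reads -26.5 kcal/mol at M06-2X/def2-TZVP and -28.7 kcal/mol at ωB97M-V/def2-TZVP: a shift of -2.2 kcal/mol. Among the 67 steps counted for this class, the same change of level shifts the reaction energy by -2.0 kcal/mol in the median, by -2.4 kcal/mol to -1.8 kcal/mol in eight of ten; among those counted, this step lies inside that span. For a further step in this class, take 2.0 kcal/mol off its reaction energy at M06-2X/def2-TZVP to estimate the one at ωB97M-V/def2-TZVP, with a margin of 0.4 kcal/mol, as far as that span reaches from the median; what the margin covers is the shift's spread among the counted steps, not the error of either level. Applied to this step, the rule turns -26.5 kcal/mol into -28.5 kcal/mol (less 2.0 kcal/mol); the calculation at ωB97M-V/def2-TZVP has -28.7 kcal/mol, a gap of 0.2 kcal/mol, inside the margin.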